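`FC(F)(F)c1ccc([C:9]2=[CH:6][C@H:8]3O[C@@H:7]2[CH:5]=[CH:2]3)cc1`

A phenyl ring with a para trifluoromethyl group sits on C9 and a single hydrogen sits on C6 in the reaction `FC(F)(F)c1ccc([C:9]2=[CH:6][C@H:8]3O[C@@H:7]2[CH:5]=[CH:2]3)cc1>>FC(F)(F)c1ccc([C:9]#[CH:6])cc1.o1[cH:8][cH:2][cH:5][cH:7]1`. As drawn, from left to right, this step is a retro-Diels-Alder loss of an alkyne from a 7-oxanorbornadiene to a furan. The reactant is a bicycle with three bridges between the bridgehead carbons C7 and C8, each of which bears one hydrogen. One bridge is a lone oxygen atom. Another is the pair C5 and C2, joined by a double bond, with C5 attached to C7 and C2 attached to C8. The remaining bridge is the pair C9 and C6, also joined by a double bond, with C9 attached to C7 and C6 attached to C8. The carbons C7, C9, C6, C8, C2 and C5 make up a six-membered ring, and the oxygen links C7 to C8, which closes two five-membered rings. C2 and C5 each bear one hydrogen, so the aryl ring on C9 is the one substituent beyond hydrogen on any of the six ring carbons. Two bonds break: C8-C6 and C7-C9, the two single bonds that tie the aryl-bearing bridge to the bridgeheads. C9-C6 rises to a triple bond. C8-C2 and C5-C7 each rise to a double bond, and C2-C5 drops to a single bond. The two carbon-oxygen bonds at C7 and C8 stay in place, as does the bond from C9 to the aryl ring. One product is the terminal alkyne `[CH:6]#[C:9]c1ccc(C(F)(F)F)cc1`, with the aryl ring on C9 and the hydrogen on C6. The other is the five-membered ring of furan, `[cH:5]1[cH:2][cH:8]o[cH:7]1`, whose oxygen is bonded to C7 and C8 and whose four carbons each bear one hydrogen. B3LYP-D3(BJ)/def2-SVP, gas phase, for energies, geometries and harmonic frequencies alike; in this class one molecule passes through the saddle point, and both barriers count from the reactant at its lowest located minimum. Vibrations keep half a quantum each even at absolute zero: the zero-point energy; its change on the way to the saddle point goes into the barrier. This reaction's barrier: 34.6 kcal/mol in electronic energy, 31.8 kcal/mol with zero-point energy; the correction is -2.8 kcal/mol. 196 reactions counted for the class: a median correction of -2.9 kcal/mol, four in five between -3.4 kcal/mol and -2.3 kcal/mol. Among these reactions a correction of -2.9 kcal/mol brought the electronic barrier to the one with zero-point energy, within a margin of 0.6 kcal/mol, in at least four cases in five. Here: 34.6 kcal/mol less 2.9 kcal/mol leaves 31.7 kcal/mol, against 31.8 kcal/mol computed: 0.1 kcal/mol apart, inside the margin.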